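Start with the groups on and next to the reacting atoms, as drawn in `C/[N:6]=[N+:8](\C)[N-:9]C(=O)C(F)(F)F.C=CC[CH:7]=[CH2:5]>>C=CC[C@@H:7]1[N:6](C)[N:8](C)[N:9](C(=O)C(F)(F)F)[CH2:5]1`. As drawn, from left to right, this step is a 1,3-dipolar cycloaddition of an azimine to an alkene. The azimine is a chain of three nitrogens: N6, N8 and N9. N6 is the end that carries a methyl group, and it is joined to N8 by a double bond. N8 is the middle atom, with a second methyl group and the formal positive charge. N9 is the other end: it holds the formal negative charge and carries a trifluoroacetyl group through the carbonyl carbon, with the trifluoromethyl group on that carbonyl carbon. The alkene partner is an open chain of five carbons with a terminal double bond at each end. One of those double bonds reacts, C7-C5. C5 is a bare methylene end with two hydrogens. C7 has one hydrogen and an allyl group, whose own double bond stands unchanged on both sides of the arrow. Two bonds form: N6-C7 at one end of the azimine and N9-C5 at the other. N6 takes the substituted alkene carbon and N9 takes the methylene end. N6-N8 drops to a single bond, and C7-C5 drops to a single bond. N8 gets no new bond to carbon, and the formal charges at N8 and N9 are gone from the drawn product. What is new there is a saturated five-membered ring of three nitrogens and two carbons, in which N9 bears the trifluoroacetyl group, N6 and N8 each bear a methyl group, and C7 is a stereocentre carrying the allyl group. Counted from the separated molecules: electronic energies, gas phase, geometries from B3LYP-D3(BJ)/def2-SVP throughout. The transition state computed for this step is the endo one. This step's barrier is 15.3 kcal/mol at M06-2X/def2-TZVP and 14.8 kcal/mol at ωB97M-V/def2-TZVP: it moves by -0.5 kcal/mol. That move has a median of -0.6 kcal/mol in its class (154 steps computed alike) and runs from -1.4 kcal/mol to +0.2 kcal/mol in eight of ten: this step lies inside that span. The barrier at M06-2X/def2-TZVP with the class's median added came within 0.8 kcal/mol of the barrier at ωB97M-V/def2-TZVP in eight of ten or more of these steps: allow for as much on a next step of the class. This step's own sum, 14.7 kcal/mol, misses its barrier at ωB97M-V/def2-TZVP by 0.1 kcal/mol: within the allowance.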